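`C[C:8](=O)[N:4](C)[C:3](O)=[O:7]`

Notes on the drawing: N4 carries three carbons, namely a methyl group, the acetyl carbon C8 and the carboxyl carbon C3. C8 bears a methyl group and a carbonyl oxygen, and C3 bears a hydroxyl group and the double-bonded O7, so N4 stands between two carbonyl groups. The step as drawn: `C[C:8](=O)[N:4](C)[C:3](O)=[O:7]>>C[C:8](=O)[O:7]/[C:3](O)=[N:4]/C`. Sorted by what happens to the bonds, this step stands with steps that start from one molecule, from two public data sets, recomputed alike, in which likewise a carbon-oxygen bond forms, a carbon-nitrogen bond breaks, a carbon-nitrogen single bond becomes a double bond and a carbon-oxygen double bond becomes a single bond. Of a structure only the changing bonds, and which of them have an atom in common, decide on membership; 10 non-hydrogen atoms is the largest member's size.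

For later me: the reactant is a carbamic acid whose nitrogen also bears an acetyl group and a methyl group. One neutral molecule goes to one neutral molecule, with no formal charge on either side. The acetyl carbon changes partner from nitrogen to oxygen: C8-N4 breaks and C8-O7 forms, with O7 being the carbonyl oxygen of the acid. At C3, C3-O7 drops to a single bond and C3-N4 rises to a double bond. At the saddle point C8, N4, C3 and O7 form a ring of four atoms. New in the product: O7 links C8 to C3, which now carries the hydroxyl group, O7 and a double bond to N4, and N4 has only its methyl group beside C3.

Electronic energies in the gas phase, barriers from the minimum at the reactant end of the path; both levels on geometries from B3LYP-D3(BJ)/def2-SVP. -1.1 kcal/mol: by so much this step's barrier moves from B3LYP-D3(BJ)/def2-SVP, 44.9 kcal/mol, to ωB97M-V/def2-TZVP, 43.8 kcal/mol. Over 122 steps of the class, computed alike, that change has a median of -1.3 kcal/mol; its middle eight tenths run from -2.6 kcal/mol to +2.0 kcal/mol: this step lies inside that span. The class moves by -1.3 kcal/mol in the median, by less than its allowance; on a single step the median may help or not; for a next step computed alike expect the barrier at ωB97M-V/def2-TZVP within 3.3 kcal/mol of its barrier at B3LYP-D3(BJ)/def2-SVP plus the class's median: eight of ten or more of the counted steps lay inside. If nothing is added, this step's barrier at B3LYP-D3(BJ)/def2-SVP is 1.1 kcal/mol off the one at ωB97M-V/def2-TZVP; adding the median gives 43.6 kcal/mol and leaves 0.2 kcal/mol: within the allowance. This step belongs to the 122 steps counted.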